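`N#CC[C:8]1=[CH:1][CH2:5][O:9][S@:6](=O)[CH2:4]1`

Six atoms make up the ring, and I walk round it: C8, C1, C5, O9, S6, C4, and back to C8. C8 and C1 share the ring's double bond. S6 carries a further oxygen outside the ring. C8 carries the cyanomethyl group, also outside the ring. That is my starting structure. I write the whole reaction down: `N#CC[C:8]1=[CH:1][CH2:5][O:9][S@:6](=O)[CH2:4]1>>N#CC[C:8]([CH:1]=[CH2:5])=[CH2:4].O=[S:6]=[O:9]`. The step drawn here, read from left to right, is a retro-hetero-Diels-Alder loss of sulfur dioxide from a sultine to a diene.

Now I read the changes off the drawing, one side against the other. On the left C4 is bonded to S6; on the right it is not. So C4-S6 breaks. On the left C5 is bonded to O9; on the right it is not. So C5-O9 breaks. Those are the two bonds that break, and the ring is cut in two places. C4 and C5 are the carbons that lose a partner, and they become the two termini of the diene. C4-C8 rises to a double bond. C1-C5 rises to a double bond. C8-C1 drops to a single bond. O9-S6 rises to a double bond. No new bond joins atoms that were apart: every bond that stays links atoms already linked in the ring. The cyanomethyl group stays on C8. I name the two fragments: `C=CC(=C)CC#N` holds the four ring carbons, and `O=[S:6]=[O:9]` holds S6 and O9. I commit to that reading.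

For the path, I fix two conventions. By bond order is meant the Wiberg bond order in the IAO basis. Energies are given in electronic energy at B3LYP-D3(BJ)/def2-SVP in the gas phase, unless something else is named, and a barrier is counted from the minimum at the reactant end of the path. The path computed for this step runs through the exo saddle point, though the endo one is lower in energy.

Now I follow the path. My eyes go to C4-S6 and C5-O9, the bonds that break. 25% into the stretch of the path in which the bonds change, the electronic energy at B3LYP-D3(BJ)/def2-SVP in the gas phase stands at 10.0 kcal/mol above the minimum at the reactant end of the path; C4-S6 is 2.12 Å long (bond order 0.67), C5-O9 is 1.53 Å long (0.85). I move on. Where does the transition state lie? The transition state lies at 52% of the stretch of the path in which the bonds change. At that place I check C4-S6 and C5-O9 again. 52% into the stretch of the path in which the bonds change, the electronic energy at B3LYP-D3(BJ)/def2-SVP in the gas phase stands at 22.7 kcal/mol above the minimum at the reactant end of the path; C4-S6 is 2.33 Å long (bond order 0.39), C5-O9 is 1.97 Å long (0.40). At 52% of that stretch the path is not yet at its end: the energy there lies 12.0 kcal/mol above the minimum at the product end of the path. The calculation finds a 10.7 kcal/mol reaction energy in electronic energy between the minima at the two ends of the path at B3LYP-D3(BJ)/def2-SVP in the gas phase.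

How high is the barrier? The calculation gives a 22.7 kcal/mol barrier in electronic energy above the minimum at the reactant end of the path at B3LYP-D3(BJ)/def2-SVP in the gas phase. Beside it stands a 28.3 kcal/mol barrier in electronic energy above the minimum at the reactant end of the path at ωB97M-V/def2-TZVP//B3LYP-D3(BJ)/def2-SVP in the gas phase.

How far have the bond changes come at the transition state? Judged by how far the bond changes have come at the transition state, 57% on average (under 40% early, over 60% late), the transition state is central; the per cent of the stretch says where it lies on the way, which is another measure. Along the path the bonds change in one stage.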